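What can be read off with certainty is the drawing: `c1csc([C:5]#[N+:1][O-:8])c1.FC(F)(F)[N:3]=[CH2:7]>>FC(F)(F)[N:3]1[C:5](c2cccs2)=[N:1][O:8][CH2:7]1`. The step drawn here, read from left to right, is a 1,3-dipolar cycloaddition of a nitrile oxide to an imine. Partner A is `[O-:8][N+:1]#[C:5]c1cccs1`, which bears N1, C5 and O8, and partner B is `[CH2:7]=[N:3]C(F)(F)F`, which bears N3 and C7. In partner A, C5 carries a thiophene ring, joined through the ring carbon next to sulfur, and a triple bond to N1; N1 bears the formal positive charge and O8 the formal negative one. In partner B, N3 carries the trifluoromethyl group, and C7 is a methylene end, double-bonded to N3. Two bonds form, C5-N3 and O8-C7, and N3, C5, N1, O8 and C7 close into a five-membered ring. N3-C7 drops to a single bond, and C5-N1 drops to a double bond.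

The drawing stops there, and the questions start. How long are the two new bonds at the saddle point? The optimised structure has C5-N3 at 2.13 Å and O8-C7 at 2.08 Å at the transition state. The product has a C5-N3 distance of 1.43 Å at the product end of the path and an O8-C7 distance of 1.42 Å.

Does one bond run ahead of the other, and how many stages does the path take? To gauge progress, charges are IAO charges and bond orders are Wiberg bond orders in the IAO basis, at B3LYP-D3(BJ)/def2-SVP. Along the path the bonds change in one stage, and along the path O8-C7 and C5-N3 change together. Bond by bond, C5-N3 has made 28% of its change in bond order at the transition state, and O8-C7 has made 33% of its change in bond order. At the transition state, O8-C7 and C5-N3 are about equally far along. Where on the path does the saddle point lie? The transition state is early.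

Which partner gives up electrons on the way there? Partner A has given up 0.07 e of charge at the transition state, and partner B has taken up 0.07 e of charge at the transition state.

Now the energies, and a word on how to read them: unless the sentence names something else, read every energy as electronic energy at ωB97M-V/def2-TZVP on geometries from B3LYP-D3(BJ)/def2-SVP in the gas phase and every barrier as measured from the separated molecules. How high is the climb? The calculation arrives at an 8.8 kcal/mol barrier in electronic energy above the separated molecules at ωB97M-V/def2-TZVP//B3LYP-D3(BJ)/def2-SVP in the gas phase. What does it cost to bend each partner into shape, and what do the bent partners pay back? The 21.6 kcal/mol of electronic energy to distort partner A, the 5.4 kcal/mol of electronic energy to distort partner B and the electronic interaction energy of -20.8 kcal/mol between them add up to the barrier of 6.2 kcal/mol in electronic energy above the separated molecules at B3LYP-D3(BJ)/def2-SVP in the gas phase. Where does the step end? The end point comes with a reaction energy that comes to -44.1 kcal/mol in electronic energy between the separate, relaxed molecules of the two sides at ωB97M-V/def2-TZVP//B3LYP-D3(BJ)/def2-SVP in the gas phase.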